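`CC(=O)[C:1]([CH:8]=[CH2:3])=[CH2:7].C[N:2]=[O:6]>>CC(=O)[C:1]1=[CH:8][CH2:3][N:2](C)[O:6][CH2:7]1`

`C[C:1]([CH:8]=[CH2:3])=[CH2:7].C[N:2]=[O:6]>>C[C:1]1=[CH:8][CH2:3][N:2](C)[O:6][CH2:7]1`

The two reactions drawn here belong to one class: read from left to right, each is a hetero-Diels-Alder reaction of a diene with a heterodienophile.

In both the acetyl member and the methyl member, the heterodienophile is nitrosomethane, whose N2 carries a methyl group and is double-bonded to O6. Both dienes are built on the same butadiene chain of C7, C1, C8 and C3, with double bonds C1-C7 and C3-C8 joined by the single bond C8-C1. Two new bonds form in each reaction: C3-N2 closes at one end of the chain and C7-O6 at the other. As drawn, no bond breaks outright. C1-C7 drops to a single bond, C3-C8 drops to a single bond, N2-O6 drops to a single bond, and C8-C1 rises to a double bond. The one group that is changed sits on C1: the acetyl member has an acetyl group there, attached through its carbonyl carbon, and the methyl member has a methyl group. C1 is an inner carbon of the chain and takes part in neither new bond; it stands next to C7, which gains the bond to O6. Each product is a six-membered ring running C1, C8, C3, N2, O6, C7, with the methyl group on N2, the double bond between C8 and C1, and the changed group on C1.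

Both members' barriers are counted from the separated molecules; electronic energy and the gas phase hold for every barrier here; a gap is called only where it is larger than 1.0 kcal/mol; no structure is optimised anew for either level: the geometries are those of B3LYP-D3(BJ)/def2-SVP. The acetyl member's barrier stands at 8.2 kcal/mol and the methyl member's at 12.1 kcal/mol at B3LYP-D3(BJ)/def2-SVP; between the two lies a gap of 3.9 kcal/mol, the acetyl member being the lower. The acetyl member comes to a barrier of 11.8 kcal/mol at B3LYP-D3(BJ)/def2-TZVP, the methyl member to one of 16.2 kcal/mol; the gap is 4.4 kcal/mol, and the lower barrier is the acetyl member's. The change from B3LYP-D3(BJ)/def2-SVP to B3LYP-D3(BJ)/def2-TZVP moves the acetyl member's barrier by +3.6 kcal/mol and the methyl member's by +4.1 kcal/mol; the gap between the two, counted as the methyl member's barrier less the acetyl member's, changes from +3.9 kcal/mol to +4.4 kcal/mol, by 0.5 kcal/mol. Among 509 counted pairs that 516 reactions of the class form, the same change of level moves a barrier by 3.8 kcal/mol in the median and a pair's gap by 0.3 kcal/mol, sizes without sign; eight of ten gaps move by 0.9 kcal/mol or less; of the 357 pairs whose gap is called at B3LYP-D3(BJ)/def2-SVP, the order is kept at B3LYP-D3(BJ)/def2-TZVP by 334, turned round by 1 and too close to call for 22; the count holds this pair too. If a further pair of this class is in question, what the gap is at B3LYP-D3(BJ)/def2-SVP serves as the estimate at B3LYP-D3(BJ)/def2-TZVP, and 0.9 kcal/mol is what eight of ten keep within; the barriers themselves move at least twice as far: 3.8 kcal/mol in the median against 0.3 kcal/mol; how true either level is lies outside these numbers. The gap of this pair moves by 0.5 kcal/mol, which lies within the 0.9 kcal/mol of eight in ten; and the order stands: the lower barrier is the acetyl member's at B3LYP-D3(BJ)/def2-SVP and at B3LYP-D3(BJ)/def2-TZVP.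

How often such an estimate holds was counted on some computed cases of the class; for further cases it may hold less often.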